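Student: In `C=[CH:2]C.[H]/N=C(\N)[C:4](C)=[O:6]>>[H]/N=C(\N)[C:4](C)([OH:6])[C:2](=C)C`, which bonds have to be made and broken, and how far does the barrier of this step depend on the calculation behind it?

Tutor: C4-C2 and O6-H2 have to be made, C2-H2 has to be broken, and C4-O6 drops to a single bond. What is called its class here: steps of two public data sets, computed anew, whose bonds form, break and change in order between the same elements and in the same pattern as this one's.

Now the molecules. The left-hand partner is propene, a chain of three carbons with its double bond running from a terminal methylene carbon to C2. C2 carries a methyl group and H2, so H2 sits on a carbon of the double bond.

The right-hand partner is a methyl ketone. C4 is its carbonyl carbon, doubly bonded to O6, and C4 also carries a methyl group and an amidine carbon. That amidine carbon holds an amino group and an imino group. Neither nitrogen bears a label, and neither takes part in the bond changes. Both partners are neutral as drawn, and so is the product.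

In this one step, H2 passes from C2 to O6 and C2 attaches to C4, so the alkene adds across the carbonyl group of the ketone. At the saddle point the reacting atoms C2, C4, O6 and H2 form a ring of four atoms.

What is new in the product is the bond C4-C2 and the bond O6-H2. C4 is now a saturated carbon bearing a hydroxyl group, and C2 bears C4 in place of H2, beside its methyl group and its double bond.

Gas phase, electronic energies, barriers from the separated molecules; the geometries come from B3LYP-D3(BJ)/def2-SVP. At M06-2X/def2-TZVP this step's barrier is 70.0 kcal/mol, at ωB97M-V/def2-TZVP 70.9 kcal/mol: a move by +0.9 kcal/mol. For that change the class's median is +0.6 kcal/mol over 89 steps computed alike; eight of ten lie between -0.9 kcal/mol and +1.2 kcal/mol; this step lies inside that span. The barrier at M06-2X/def2-TZVP with the class's median added came within 1.5 kcal/mol of the barrier at ωB97M-V/def2-TZVP in eight of ten or more of these steps: allow for as much on a next step of the class. For this step too the sum came within the allowance: 70.6 kcal/mol, 0.3 kcal/mol from its barrier at ωB97M-V/def2-TZVP; without the median added the miss is 0.9 kcal/mol; this step is one of the 89 steps counted.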